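`C[C:2](=[O:8])[C:6](c1ccncc1)=[C:1]=[O:10].C[C:9](C(F)(F)F)=[O:7]>>C[C:2]1=[C:6](c2ccncc2)[C:1](=[O:10])[O:7][C@@:9](C)(C(F)(F)F)[O:8]1`

`C[C:2](=[O:8])[C:6](c1ccccn1)=[C:1]=[O:10].C[C:9](C(F)(F)F)=[O:7]>>C[C:2]1=[C:6](c2ccccn2)[C:1](=[O:10])[O:7][C@:9](C)(C(F)(F)F)[O:8]1`

The pair shown is made of two reactions of a single class: from left to right as drawn, a [4+2] cycloaddition of an alpha-oxoketene with a carbonyl compound to a 1,3-dioxin-4-one each time.

The left-hand sides differ in one thing: the 4-pyridyl member carries a pyridine ring joined to C6 through the ring carbon opposite the ring nitrogen, and the 2-pyridyl member carries one joined through the ring carbon directly beside that nitrogen. Each left-hand side holds two separate molecules. One is the ketene, with C6 doubly bonded to C1, C1 doubly bonded to O10, and an acetyl group on C6 whose carbon is C2 and whose oxygen is O8. The other is the same in both members: a ketone whose carbonyl carbon C9, doubly bonded to O7, bears a methyl group and a trifluoromethyl group. Each right-hand side holds one molecule, a six-membered ring running C2, C6, C1, O7, C9, O8. Its new bonds are the same in both members: O8-C9 forms and C1-O7 forms. C2-C6 rises to a double bond. O8-C2 drops to a single bond, C6-C1 drops to a single bond, and C9-O7 drops to a single bond. No bond between these atoms breaks outright. The pyridyl group is on C6 on both sides of each reaction, so it sits directly on an atom whose bonds change. Its ring nitrogen stands further off, in neither of the two new bonds.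

Lower means further towards the negative; at 1.0 kcal/mol or less apart, two reaction energies are too close to call; only the medium changes; the reaction energies stay electronic and at B3LYP-D3(BJ)/def2-SVP; both reaction energies are defined alike: the difference between the separate, relaxed molecules of the two sides, with the left-hand side subtracted; structures are not part of the comparison: reactants and products are the gas-phase ones in both media.

For the reaction energy in the gas phase the calculation returns -33.8 kcal/mol for the 4-pyridyl member and -30.8 kcal/mol for the 2-pyridyl member; the 4-pyridyl member's reaction energy is the lower of the two, by 3.0 kcal/mol.

In a conductor-like polarizable continuum model of acetonitrile the 4-pyridyl member shows a reaction energy of -31.6 kcal/mol, the 2-pyridyl member one of -28.4 kcal/mol; the 4-pyridyl member's reaction energy is the lower of the two, by 3.2 kcal/mol.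

The difference, the 2-pyridyl member's reaction energy less the 4-pyridyl member's, is itself a reaction energy: that of a formal exchange, the 2-pyridyl member's reaction run forwards and the 4-pyridyl member's run backwards.

Between the gas phase and the conductor-like model of acetonitrile the shifts in reaction energy are +2.2 kcal/mol for the 4-pyridyl member, +2.4 kcal/mol for the 2-pyridyl member: the difference goes from +3.0 kcal/mol to +3.2 kcal/mol, a change of 0.2 kcal/mol.

From 468 reactions of this class 824 pairs were formed and counted: 0.5 kcal/mol is the median size of a difference's change, 1.7 kcal/mol that of a reaction energy's shift; in eight pairs out of ten the change is 1.1 kcal/mol or less; of 551 pairs with a lower member in the gas phase, that member is still the lower in the conductor-like model of acetonitrile in 502, the other one in 1, and the call is too close in 48; this pair was itself counted.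

For a pair of the class that was not counted, the difference in the gas phase is kept as the estimate in the conductor-like model of acetonitrile, with 1.1 kcal/mol either way covering eight cases out of ten; the ranking is kept in 502 of 551 ranked pairs; one reaction energy alone shifts by 1.7 kcal/mol in the median, at least double the 0.5 kcal/mol of a difference; whether the continuum model is right in itself, these counts do not say.

This pair: a change of 0.2 kcal/mol in the difference, within the 1.1 kcal/mol that covers eight pairs in ten; the 4-pyridyl member stays the lower member, in the gas phase and in the conductor-like model of acetonitrile.

How often such an estimate holds was counted on some computed cases of the class; for further cases it may hold less often.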